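Compare the four paths by which `C=C/C=C/C(F)(F)F` and `C=CC(=O)NC` can join into a ring: which bonds form, how far they have come at each transition state, and what barrier each path has.

All four paths share their starting structures and much of their bond changes. In `FC(F)(F)/[CH:7]=[CH:9]/[CH:4]=[CH2:1]` the trifluoromethyl group stands on C7, the far end is the methylene carbon C1, and C4 and C9 are the inner carbons. In `CNC(=O)[CH:6]=[CH2:2]` the amide group stands on C6, and C2 is the methylene end. On every path C4-C9 rises to a double bond. C1-C4 drops to a single bond, C9-C7 drops to a single bond and C6-C2 drops to a single bond. On every path, too, the reacting atoms form a ring of six atoms at the transition state, and the amide carbonyl group there is s-cis to the reacting C6-C2 double bond.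

The paths part at the two new bonds. The meta pair closes C1-C6 and C7-C2, as in `FC(F)(F)/[CH:7]=[CH:9]/[CH:4]=[CH2:1].CNC(=O)[CH:6]=[CH2:2]>>CNC(=O)[C@@H:6]1[CH2:1][CH:4]=[CH:9][C@@H:7](C(F)(F)F)[CH2:2]1`, and C2 lies between C6 and C7 in the product ring. The ortho pair closes C1-C2 and C7-C6, as in `FC(F)(F)/[CH:7]=[CH:9]/[CH:4]=[CH2:1].CNC(=O)[CH:6]=[CH2:2]>>CNC(=O)[C@H:6]1[C@@H:7](C(F)(F)F)[CH:9]=[CH:4][CH2:1][CH2:2]1`, and C6 and C7 are neighbours in the product ring. Each pair then divides by name into endo and exo, and its two products differ in configuration at C6: `CNC(=O)[C@@H]1CC=C[C@@H](C(F)(F)F)C1` (exo meta) and `CNC(=O)[C@H]1CC=C[C@@H](C(F)(F)F)C1` (endo meta), `CNC(=O)[C@@H]1CCC=C[C@@H]1C(F)(F)F` (endo ortho) and `CNC(=O)[C@H]1CCC=C[C@@H]1C(F)(F)F` (exo ortho).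

Three matters are open. How far have the new bonds come at each transition state? What barrier does each path have? Do the barriers separate the paths?

For the progress of the bonds, the bond orders are of Wiberg's kind, in the IAO basis, at B3LYP-D3(BJ)/def2-SVP.

Start with the exo meta path, where C1 meets C6 and C7 meets C2. Its saddle point has lengths of 2.38 Å for C1-C6 and 2.16 Å for C7-C2 at the transition state of the exo meta path. How far have these two bonds come? The two forming bonds have made 35% of their change in bond order on average. For the energies, the level is ωB97M-V/def2-TZVP//B3LYP-D3(BJ)/def2-SVP in the gas phase and the energies are given in electronic energy, unless something else is named; a barrier is counted from the separated molecules. The calculation gives a barrier on the exo meta path of 17.0 kcal/mol in electronic energy above the separated molecules at ωB97M-V/def2-TZVP//B3LYP-D3(BJ)/def2-SVP in the gas phase.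

The endo meta path closes the same two bonds. Its optimised transition state has lengths of 2.36 Å for C1-C6 and 2.17 Å for C7-C2 at the transition state of the endo meta path. Here, the two forming bonds have made 35% of their change in bond order on average. It comes to a barrier on the endo meta path of 17.5 kcal/mol in electronic energy above the separated molecules at ωB97M-V/def2-TZVP//B3LYP-D3(BJ)/def2-SVP in the gas phase.

Now cross the fork. The endo ortho path joins C1 to C2 and C7 to C6, and its saddle point has lengths of 2.10 Å for C1-C2 and 2.42 Å for C7-C6 at the transition state of the endo ortho path. For this structure, the two forming bonds have made 36% of their change in bond order on average. It shows a barrier on the endo ortho path of 15.3 kcal/mol in electronic energy above the separated molecules at ωB97M-V/def2-TZVP//B3LYP-D3(BJ)/def2-SVP in the gas phase.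

The exo ortho path closes those same two bonds, with lengths of 2.08 Å for C1-C2 and 2.44 Å for C7-C6 at the transition state of the exo ortho path. In the computed structure, the two forming bonds have made 36% of their change in bond order on average. It has a barrier on the exo ortho path of 16.2 kcal/mol in electronic energy above the separated molecules at ωB97M-V/def2-TZVP//B3LYP-D3(BJ)/def2-SVP in the gas phase.

Now the verdict. Across all four paths the calculation shows a range of 2.2 kcal/mol between the lowest and the highest value of the barrier in electronic energy above the separated molecules at ωB97M-V/def2-TZVP//B3LYP-D3(BJ)/def2-SVP in the gas phase in the series. Within the ortho pair, the barrier in electronic energy above the separated molecules at ωB97M-V/def2-TZVP//B3LYP-D3(BJ)/def2-SVP in the gas phase of the exo ortho path and that of the endo ortho path lie 0.9 kcal/mol apart, which counts as about the same. On these two paths, the endo ortho path and the exo ortho path lie too close to name a winner. Across the fork, with the name endo held fixed, the barrier in electronic energy above the separated molecules at ωB97M-V/def2-TZVP//B3LYP-D3(BJ)/def2-SVP in the gas phase on the endo meta path, 17.5 kcal/mol, is higher than that on the endo ortho path, 15.3 kcal/mol. Within the exo pair, the barrier in electronic energy above the separated molecules at ωB97M-V/def2-TZVP//B3LYP-D3(BJ)/def2-SVP in the gas phase on the exo meta path, 17.0 kcal/mol, and that on the exo ortho path, 16.2 kcal/mol, are about the same.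

What of the products on the four paths? Here the calculation has this order: in rising order of the reaction energy in electronic energy between the separate, relaxed molecules of the two sides at ωB97M-V/def2-TZVP//B3LYP-D3(BJ)/def2-SVP in the gas phase: the exo meta path, -49.2 kcal/mol, and the exo ortho path, -49.2 kcal/mol, and the endo meta path, -48.7 kcal/mol, about the same; the endo ortho path, -46.1 kcal/mol.

What sets the transition states apart? Where do they stand on the way from the two molecules to the ring? The transition state is early in all four paths. Within each one, the two new bonds can be set side by side. For the meta pair, C1-C6 at the transition state of the endo meta path, 2.36 Å, is longer than C7-C2, 2.17 Å, and C7-C2 at the transition state of the exo meta path, 2.16 Å, is shorter than C1-C6, 2.38 Å. For the ortho pair, C7-C6 at the transition state of the endo ortho path, 2.42 Å, is longer than C1-C2, 2.10 Å, and C1-C2 at the transition state of the exo ortho path, 2.08 Å, is shorter than C7-C6, 2.44 Å. How even is the formation of the two bonds on each path? In rising order of the synchronicity at the transition state: the exo ortho path, 0.78, and the endo ortho path, 0.79, about the same; the exo meta path, 0.86, and the endo meta path, 0.87, about the same.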